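In the reaction as drawn, `CO[C:8](C)=[C:3]=O.C1CC1[CH:4]=[O:7]>>CO[C@:8]1(C)[C:3](=O)[O:7][C@@H:4]1C1CC1`, a methoxy group and a methyl group sit on C8 of one molecule, and a cyclopropyl group and a hydrogen sit on C4 of the other. As drawn, from left to right, this step is a [2+2] cycloaddition of a ketene with a carbonyl compound to a beta-lactone.

The ketene, `CO[C:8](C)=[C:3]=O`, has two cumulated double bonds running from C8 through C3 to an unlabelled terminal oxygen. The methoxy oxygen and the methyl carbon are each bonded directly to C8, which carries no hydrogen. C3 bears nothing beyond its two double bonds. The aldehyde, `C1CC1[CH:4]=[O:7]`, has C4 double-bonded to O7, and C4 is joined directly to one carbon of the three-membered ring of the cyclopropyl group.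

Two bonds form between the molecules. C8-C4 forms, joining the substituted ketene carbon to the aldehyde carbon. C3-O7 forms, joining the central ketene carbon to the aldehyde oxygen. C8-C3 drops to a single bond, and C4-O7 drops to a single bond. The terminal oxygen of the ketene stays double-bonded to C3 on both sides of the reaction as drawn.

The product, `CO[C@:8]1(C)[C:3](=O)[O:7][C@@H:4]1C1CC1`, contains a new four-membered ring made up of C8, C3, O7 and C4. In that ring, C3 is now a carbonyl carbon bonded to O7, and C8 and C4 are drawn as stereocentres, each with a defined configuration. The methoxy, methyl and cyclopropyl groups stand on the ring carbons that bore them in the reactants.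

Counted from the separated molecules; in this class two molecules meet at the saddle point; all at B3LYP-D3(BJ)/def2-SVP in the gas phase, the geometries and harmonic frequencies too. Vibrations keep half a quantum each even at absolute zero: the zero-point energy; its change on the way to the saddle point goes into the barrier. In electronic energy 12.0 kcal/mol, with zero-point energy 13.3 kcal/mol: this reaction's correction comes to +1.3 kcal/mol. In the 380 reactions counted for this class the median correction is +1.6 kcal/mol, four in five from +1.2 kcal/mol to +1.9 kcal/mol. Adding 1.6 kcal/mol to the electronic barrier of each of these reactions gave the one with zero-point energy to within 0.4 kcal/mol in at least four cases in five: the margin to keep. Here: 13.6 kcal/mol by the sum, 13.3 kcal/mol by the calculation: 0.3 kcal/mol apart, inside the margin.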